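In `C[N:8]=[N+:7]=[N-:3].CS(=O)(=O)/[CH:1]=[CH:2]/C>>CS(=O)(=O)[C@@H:1]1[N:8](C)[N:7]=[N:3][C@H:2]1C` I have to make two bonds, N8-C1 and N3-C2. No bond on the drawing breaks. I read the atoms one at a time. N8 carries a methyl group, and it bonds to C1, the carbon with the methylsulfonyl group. N3 is the terminal nitrogen of the azide, and it bonds to C2, the carbon with the methyl group. N7 stays in the middle. C1-C2 drops to a single bond. N8-N7 drops to a single bond. The product has a five-membered ring, made of C1, N8, N7, N3 and C2.

The step drawn here, read from left to right, is a 1,3-dipolar cycloaddition of an azide to an alkene.

Now I fix the structures. At the saddle point the reacting atoms form a ring of five atoms. I take that saddle point and the minima on both sides as optimised at B3LYP-D3(BJ)/def2-SVP. Every other level I use is a single point on those same structures. Three things are open. How high is the barrier? How much energy does the step release? How far do those numbers differ from level to level?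

I need an energy now, so I settle the terms. The level is B3LYP-D3(BJ)/def2-SVP in the gas phase, the energies are given in electronic energy and a barrier is counted from the separated molecules, unless something else is named. I begin at the level of the geometry. The calculation gives a barrier that comes to 9.0 kcal/mol above the separated molecules, in electronic energy at B3LYP-D3(BJ)/def2-SVP in the gas phase. For the whole step I write down a -30.5 kcal/mol reaction energy between the separate, relaxed molecules of the two sides, in electronic energy at B3LYP-D3(BJ)/def2-SVP in the gas phase.

I keep the structures and change the level. Two levels with one functional come next, and I begin with M06-2X/6-31G(d). This single point yields a barrier that comes to 13.1 kcal/mol above the separated molecules, in electronic energy at M06-2X/6-31G(d)//B3LYP-D3(BJ)/def2-SVP in the gas phase. The two sides of the step stand at a -34.8 kcal/mol reaction energy between the separate, relaxed molecules of the two sides, in electronic energy at M06-2X/6-31G(d)//B3LYP-D3(BJ)/def2-SVP in the gas phase. From B3LYP-D3(BJ)/def2-SVP to M06-2X/6-31G(d)//B3LYP-D3(BJ)/def2-SVP the barrier, counted from the separated molecules, rises by 4.1 kcal/mol; both barriers are in electronic energy in the gas phase.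

I stay with that functional and take the other basis set, M06-2X/def2-TZVP. Here the saddle point comes out with a barrier that comes to 18.9 kcal/mol above the separated molecules, in electronic energy at M06-2X/def2-TZVP//B3LYP-D3(BJ)/def2-SVP in the gas phase. The step itself has a -26.5 kcal/mol reaction energy between the separate, relaxed molecules of the two sides, in electronic energy at M06-2X/def2-TZVP//B3LYP-D3(BJ)/def2-SVP in the gas phase. From B3LYP-D3(BJ)/def2-SVP to M06-2X/def2-TZVP//B3LYP-D3(BJ)/def2-SVP the barrier, counted from the separated molecules, rises by 9.9 kcal/mol; both barriers are in electronic energy in the gas phase.

One level remains. The basis set stays and the functional changes, which brings me to PBE0-D3(BJ)/def2-TZVP. The same saddle point now carries a barrier that comes to 14.5 kcal/mol above the separated molecules, in electronic energy at PBE0-D3(BJ)/def2-TZVP//B3LYP-D3(BJ)/def2-SVP in the gas phase. The step has a -29.5 kcal/mol reaction energy between the separate, relaxed molecules of the two sides, in electronic energy at PBE0-D3(BJ)/def2-TZVP//B3LYP-D3(BJ)/def2-SVP in the gas phase. From B3LYP-D3(BJ)/def2-SVP to PBE0-D3(BJ)/def2-TZVP//B3LYP-D3(BJ)/def2-SVP the barrier, counted from the separated molecules, rises by 5.5 kcal/mol; both barriers are in electronic energy in the gas phase.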